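Each reacting molecule carries one substituent and one hydrogen at a reacting carbon: a methylsulfanyl group on the terminal carbon of a ketene, and an isopropyl group on the carbonyl carbon of an aldehyde. The reaction as drawn is `CS[CH:4]=[C:8]=O.CC(C)[CH:1]=[O:3]>>CS[C@@H:4]1[C:8](=O)[O:3][C@H:1]1C(C)C`. The step drawn here, read from left to right, is a [2+2] cycloaddition of a ketene with a carbonyl compound to a beta-lactone. In the ketene `CS[CH:4]=[C:8]=O`, C4 stands at the end of a chain of two carbons and one oxygen, and it bears one hydrogen and the sulfur of the methylsulfanyl group. That sulfur is also bonded to a methyl group. C8, the central atom of the chain, has two neighbours: C4 through one double bond and the unlabelled terminal oxygen through another. In the aldehyde `CC(C)[CH:1]=[O:3]`, C1 bears one hydrogen and the isopropyl group and is double-bonded to O3, which has no other neighbour. Two bonds form between the molecules. C4-C1 joins the substituted ketene carbon to the carbonyl carbon of the aldehyde, and C8-O3 joins the central ketene carbon to the aldehyde oxygen. C4-C8 drops to a single bond, and C1-O3 drops to a single bond. The product `CS[C@@H:4]1[C:8](=O)[O:3][C@H:1]1C(C)C` contains a four-membered ring of three carbons and one oxygen. C4 and C1 are now stereocentres: C4 bears the methylsulfanyl group and hydrogen, C1 bears the isopropyl group and hydrogen, and C8 bears the unlabelled oxygen as an exocyclic carbonyl group. Counted from the separated molecules; in this class two molecules meet at the saddle point; all at B3LYP-D3(BJ)/def2-SVP in the gas phase, the geometries and harmonic frequencies too. The energy that vibrations keep at absolute zero, the zero-point energy, differs between starting point and saddle point: that difference is added. This reaction's barrier: 15.0 kcal/mol in electronic energy, 16.6 kcal/mol with zero-point energy; the correction is +1.6 kcal/mol. 380 reactions counted for the class: a median correction of +1.6 kcal/mol, four in five between +1.2 kcal/mol and +1.9 kcal/mol. What to try on a further reaction of the class: add 1.6 kcal/mol, allow a margin of 0.4 kcal/mol; at least four cases in five stayed inside that. Here: 16.6 kcal/mol by the sum, 16.6 kcal/mol by the calculation: 0.0 kcal/mol apart, inside the margin.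

How often such an estimate holds was counted on some computed cases of the class; for further cases it may hold less often.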